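Start with what you can read off the drawing: `O=C1CC[N+:9](=[CH2:6])[N-:1]1.CN(C)C(=O)[CH:4]=[CH2:7]>>CN(C)C(=O)[C@@H:4]1[CH2:6][N:9]2CCC(=O)[N:1]2[CH2:7]1`. Take the left partner and look at C6. It is a methylene end, joined by a double bond to N9, and N9 carries the positive charge. N9 is a member of a five-membered ring, and its neighbour in that ring, N1, carries the negative charge. What stands next to N1? A ring carbonyl group, and on the other side of that carbonyl two methylene groups lead back to N9. Three atoms of this partner take part: C6, N9 and N1, with N9 in the middle. Now the right partner. C7 is a methylene end as well, joined by a double bond to C4, and C4 holds one hydrogen and the dimethylcarbamoyl group.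

The step drawn here, read from left to right, is a 1,3-dipolar cycloaddition of an azomethine imine to an alkene.

Which bonds have to change? Read the product: C6 is now bonded to C4, and N1 is now bonded to C7. Those are the two bonds that form. C6-N9 drops to a single bond, and C4-C7 drops to a single bond. The ring carbonyl group and the dimethylcarbamoyl group come through as drawn, and both formal charges are gone. The product holds two five-membered rings. The optimised transition state is endo, with the carbonyl of the dimethylcarbamoyl group s-cis to the reacting C4-C7 double bond.

You need two conventions for the numbers. The level is B3LYP-D3(BJ)/def2-SVP in the gas phase, the energies are given in electronic energy and a barrier is counted from the complex of the two partners, unless something else is named. Bond orders are Wiberg bond orders in the IAO basis.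

Now walk along the path from the reactant end, and keep your eye on C6 and C4, and on N1 and C7. The point at 26% of the stretch of the path in which the bonds change has an electronic energy at B3LYP-D3(BJ)/def2-SVP in the gas phase of 6.4 kcal/mol above the complex of the two partners, with 2.54 Å for C6-C4 (bond order 0.13), 2.26 Å for N1-C7 (0.20).

Where does the transition state lie? The transition state is reached at 49% of the stretch of the path in which the bonds change. And what do C6-C4 and N1-C7 measure there? The point at 49% of the stretch of the path in which the bonds change has an electronic energy at B3LYP-D3(BJ)/def2-SVP in the gas phase of 10.0 kcal/mol above the complex of the two partners, with 2.25 Å for C6-C4 (bond order 0.35), 2.03 Å for N1-C7 (0.43).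

How high is the barrier, then? The calculation gives a barrier of 10.0 kcal/mol in electronic energy above the complex of the two partners at B3LYP-D3(BJ)/def2-SVP in the gas phase. Beside it stands a barrier of 12.3 kcal/mol in electronic energy above the complex of the two partners at ωB97M-V/def2-TZVP//B3LYP-D3(BJ)/def2-SVP in the gas phase.

Is this transition state early or late? At the transition state the two forming bonds stand, on average, at 38% of their change in bond order; under 40% counts as early and over 60% as late, so it is early; the per cent of the stretch measures something else, the place on the way. The path has a single stage.

Go on along the path and return to the same four atoms, C6, C4, N1 and C7. The point at 75% of the stretch of the path in which the bonds change has an electronic energy at B3LYP-D3(BJ)/def2-SVP in the gas phase of 1.0 kcal/mol below the complex of the two partners, with 1.94 Å for C6-C4 (bond order 0.70), 1.73 Å for N1-C7 (0.78). From the point at 75% of that stretch the energy has 28.8 kcal/mol yet to fall to the minimum at the product end of the path. The step as a whole has a reaction energy that comes to -29.8 kcal/mol in electronic energy between the minima at the two ends of the path at B3LYP-D3(BJ)/def2-SVP in the gas phase.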